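I have one drawing to work from: `O=S(=O)(Nc1cc[n:1]cc1Sc1ccccc1)C(F)(F)F.C=C[CH2:4][Br:8]>>C=C[CH2:4][n+:1]1ccc(NS(=O)(=O)C(F)(F)F)c(Sc2ccccc2)c1.[Br-:8]`. The drawing shows a halide displacement at carbon by the ring nitrogen of a pyridine-type heteroarene.

The forecaster reasoned that two neutral partners would turn into a ring cation and a bromide anion. It reasoned that nothing around them would stabilise the growing separation of charge. I take that as the main worry and move on.

Let me read the drawing myself. N1 is the ring nitrogen of the substrate. C4 is the methylene carbon of the allyl bromide, and it carries Br8. N1-C4 forms. C4-Br8 breaks. In the product N1 carries a positive charge.

Now the other considerations, in turn. The forecaster thought that the allyl group should help somewhat. It argued that the neighbouring double bond could overlap with the bonds changing at C4. Bromide was thought to be a good leaving group. The forecaster judged that the sulfonyl group would hold back the lone pair of the nitrogen para to N1. It inferred that N1 should be only moderately nucleophilic. The phenylthio group was thought to withdraw mildly. The forecaster assumed that neither substituent would obstruct N1. It concluded that these effects should settle on one committed value for the barrier.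

Then the shape of the transition state. The forecaster pictured C4-Br8 strongly stretched past its normal length. It pictured N1-C4 substantially formed but short of its final length.

I leave the forecast there and turn to the calculation. Geometries and energies were computed with OrbMol v2, a neural network potential. For everything below, the zero is the complex of the two partners, the scale gas-phase free energy (298 K, 1 atm, low modes after Grimme), where nothing else is named.

How high is the step? The calculation yields a barrier that comes to 33.5 kcal/mol. The blind forecast of 27.0 kcal/mol for the barrier lies 6.5 kcal/mol under the calculated value. Only one starting conformer was followed.

I go to the saddle point now. Its geometry shows an angle N1-C4-Br8 of 166° at the transition state. How far have the two bonds changed there? Wiberg bond orders and charges come from GFN2-xTB. I read a bond order of 0.41 for N1-C4 at the transition state and a bond order of 0.39 for C4-Br8.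

Lengths next, one bond at a time. The reactant has C4-Br8 measuring 1.96 Å at the reactant end of the path. The optimised saddle point has C4-Br8 measuring 2.62 Å at the transition state. The forecast of 2.50 Å for C4-Br8 is 0.12 Å shorter than the calculated value.

One bond remains. The product has N1-C4 measuring 1.48 Å at the product end of the path. The saddle point gives N1-C4 measuring 1.89 Å at the transition state. The forecast of 2.03 Å for N1-C4 is 0.14 Å longer than the calculated value. The potential was trained to reproduce ωB97M-V/def2-TZVPD results.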